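On seeing `[CH2:5]=[CH:2][O:6][CH2:3][CH:4]=[C:9](C)C` and its product `[CH2:3]=[CH:4][C:9](C)(C)[CH2:5][CH:2]=[O:6]`, the forecaster thought of a sigmatropic shift in which six atoms act as one cyclic array. The drawn structures allow that reading. C9, C4, C3, O6, C2 and C5 can be traced as a ring once C5 and C9 are joined. C5-C9 forms and O6-C3 breaks. C2-C5 and C4-C9 drop to single bonds, while C2-O6 rises to a double bond and C3-C4 rises to a double bond, so an aldehyde and a terminal vinyl group appear in the product. C9 carries two methyl groups and ends with four carbon neighbours.

The forecaster reasoned that the trade of the ether linkage for a carbonyl group would make the step run downhill. It reasoned that both partial bonds would be developed at the saddle point, and the forecaster judged the transition state to be central. The forecaster argued that bond formation at the doubly methylated carbon would push the forming bond outward. It thought that the two methyl groups would support positive character at the allyl end as the carbon-oxygen bond gives way, so the breaking bond was expected to be stretched while the forming bond would still be long. For the barrier, the forecaster assumed that this electronic help should bring the height below that of the unsubstituted parent, while the ordering of the chain into a ring was expected to add to the free energy.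

The calculation locates a transition state in which the reacting atoms form a ring of six atoms in a chair shape, and the path has a single stage. The saddle point has a single imaginary frequency of 418i cm-1. Its geometry shows C5-C9 at 2.40 Å and O6-C3 at 1.98 Å at the transition state. For reference, the ether bond starts with O6-C3 measuring 1.43 Å at the reactant end of the path, and the new bond ends with C5-C9 measuring 1.56 Å at the product end of the path.

How far has each bond travelled at that point? A convention is needed here: by bond order is meant the Wiberg bond order in the IAO basis, by charge the IAO charge, at B3LYP-D3(BJ)/def2-SVP. The calculation gives a bond order of 0.28 for C5-C9 at the transition state and a bond order of 0.39 for O6-C3. In terms of progress, C5-C9 has made 29% of its change in bond order, whereas O6-C3 has made 58% of its change in bond order. On the average of the pair, the two forming and breaking bonds have made 44% of their change in bond order on average. As for the sequence, along the path C5-C9 lags behind O6-C3. The calculation also gives a synchronicity of 0.67 at the transition state.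

The charges speak to the polar character that the forecaster pictured. At the methylated carbon the calculation gives 0.04 e on C9 at the reactant end of the path and 0.11 e on C9 at the transition state. At the oxygen it gives -0.33 e on O6 at the reactant end of the path and -0.42 e on O6 at the transition state.

The energies come next, and their convention is stated once: energies are given in free energy (harmonic, 1 atm) at ωB97M-V/def2-TZVP//B3LYP-D3(BJ)/def2-SVP in the gas phase, unless something else is named, and a barrier is counted from the minimum at the reactant end of the path. The calculation gives a barrier of 33.0 kcal/mol in free energy (harmonic, 1 atm) above the minimum at the reactant end of the path at ωB97M-V/def2-TZVP//B3LYP-D3(BJ)/def2-SVP in the gas phase. Across the whole step it gives a reaction energy of -14.5 kcal/mol in free energy (harmonic, 1 atm) between the minima at the two ends of the path at ωB97M-V/def2-TZVP//B3LYP-D3(BJ)/def2-SVP in the gas phase.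

The guesses can now be taken one at a time. On the place of the saddle point along the path, the blind forecast that the transition state would be central holds: the transition state is central. On the new carbon-carbon contact, the blind forecast of 2.35 Å for C5-C9 at the transition state came out 0.05 Å too short, which counts as a hit. On the departing ether bond, the forecast of 2.00 Å for O6-C3 came out 0.02 Å too long, which counts as a hit. On the height of the climb, the blind forecast of 28.0 kcal/mol for the barrier in free energy (harmonic, 1 atm) above the minimum at the reactant end of the path at ωB97M-V/def2-TZVP//B3LYP-D3(BJ)/def2-SVP in the gas phase came out 5.0 kcal/mol too low.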